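`C[C:8]1(C)[O:2][CH:3]=[C:1]1c1ccc([N+](=O)[O-])cc1>>C[C:8](C)=[C:1](c1ccc([N+](=O)[O-])cc1)[CH:3]=[O:2]`

`C[C:8]1(C)[O:2][CH:3]=[C:1]1F>>C[C:8](C)=[C:1](F)[CH:3]=[O:2]`

As drawn, from left to right, either reaction is a four-electron ring opening of a 2H-oxete.

Both the 4-nitrophenyl member and the fluoro member contain the same four-membered ring, built from three carbon atoms and one oxygen atom. Going round it, O2 is joined by single bonds to C3 and to C8, C3 carries one hydrogen and is double-bonded to C1, and a single bond from C1 to C8 closes the ring. C8 bears two methyl groups in both molecules. In both reactions O2-C8 breaks, and no two atoms that were apart become bonded. The atoms O2, C3, C1 and C8 stay connected as an open chain, in which O2-C3 rises to a double bond, C3-C1 drops to a single bond and C1-C8 rises to a double bond.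

The two members differ in one group, the substituent on C1: a 4-nitrophenyl ring in the 4-nitrophenyl member, a fluorine atom in the fluoro member. C1 is neither end of the bond that breaks; it stands next to C8, which is one end of that bond. In the 4-nitrophenyl group the nitro group lies opposite the ring carbon attached to C1. Each product is an open-chain unsaturated aldehyde with C3 as its carbonyl carbon; the varied group ends on the alkene carbon next to C3, and the two methyl groups on the other alkene carbon.

The energies at both levels rest on the geometries optimised at B3LYP-D3(BJ)/def2-SVP; every barrier below is an electronic energy in the gas phase; the two barriers have one kind of zero: the reactant at its lowest located minimum; a gap is called only where it is larger than 1.0 kcal/mol.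

The barriers at B3LYP-D3(BJ)/def2-SVP are 23.6 kcal/mol for the 4-nitrophenyl member and 25.7 kcal/mol for the fluoro member: the 4-nitrophenyl member has the lower one, by 2.1 kcal/mol.

For the 4-nitrophenyl member the barrier at ωB97M-V/def2-TZVP is 27.6 kcal/mol, for the fluoro member it is 29.6 kcal/mol; the 4-nitrophenyl member's is the lower by 2.0 kcal/mol.

The barriers move by +4.0 kcal/mol for the 4-nitrophenyl member and by +3.9 kcal/mol for the fluoro member between B3LYP-D3(BJ)/def2-SVP and ωB97M-V/def2-TZVP; the gap between the two, counted as the fluoro member's barrier less the 4-nitrophenyl member's, changes from +2.1 kcal/mol to +2.0 kcal/mol, by 0.1 kcal/mol.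

Among 368 counted pairs that 264 reactions of the class form, a gap moves by 0.3 kcal/mol in the median where a barrier moves by 3.5 kcal/mol (sizes alone), and by 1.5 kcal/mol or less in eight pairs of ten; where the gap is called at B3LYP-D3(BJ)/def2-SVP, in 296 pairs, the order holds at ωB97M-V/def2-TZVP in 279, turns in none and is too close to call in 17; the count holds this pair too.

For a further pair of this class, carry the gap over from B3LYP-D3(BJ)/def2-SVP to ωB97M-V/def2-TZVP unchanged and allow 1.5 kcal/mol, which covers eight cases of ten; the barriers themselves move at least twice as far: 3.5 kcal/mol in the median against 0.3 kcal/mol; none of these numbers says how accurate either level is.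

Here the gap moves by 0.1 kcal/mol and so lies within the 1.5 kcal/mol that eight of ten keep; the 4-nitrophenyl member has the lower barrier at B3LYP-D3(BJ)/def2-SVP and at ωB97M-V/def2-TZVP alike: the order holds.

How often such an estimate holds was counted on some computed cases of the class; for further cases it may hold less often.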